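Which bonds form and which break? Here are the two cases, the first reaction `CC([CH3:12])[C@@H:9]1[C@H](C)[O:3]1>>C[C@H]([OH:3])[C@H:9]1[C@H](C)[CH2:12]1` and the second reaction `C=N[C:2](=[O:7])[CH:4](O)[C:5](=C)C>>C=N[C:2]1([C:5](=C)C)[O:7][CH:4]1O`. The first reaction changes four bonds: two form and two break. C12-H12 breaks and O3-H12 forms, and that pair of changes carries H12 from carbon to oxygen. C9-O3 breaks and C12-C9 forms, and that pair gives C9 a carbon partner where it had an oxygen partner. The second reaction also changes four bonds, in a different tally: C2-C5 forms, C4-O7 forms, C4-C5 breaks, and C2-O7 drops to a single bond.

Now you read the molecules themselves, beginning with the first reaction. Its reactant is an epoxide, a three-membered ring of one oxygen and two carbons. O3 is the ring oxygen and C9 is one of the ring carbons. C9 bears an isopropyl group, and C12 is one of the methyl carbons of that group, with H12 on it. The other ring carbon bears a methyl group and keeps O3 on it from start to end. The atoms C12, C9, O3 and H12 form a ring of four atoms at the transition state.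

What stands at the end of the drawing? The epoxide is gone. In its place you find a cyclopropane, and its three ring atoms are C9, C12 and the carbon that was the centre of the isopropyl group. That centre keeps its own methyl group. The former epoxide carbon with the methyl group now hangs on C9 as a side chain, and it carries O3, with the former H12 on O3. An ether oxygen in a ring has become the oxygen of a hydroxyl group on a chain. So a three-membered ring goes in and a three-membered ring comes out, and C9 is the one atom that sits in both.

The second reaction starts from an open chain. Walk along it from the left. A methylene end is joined by a double bond to the nitrogen, and the nitrogen is joined on its other side to C2, the carbon of a carbonyl group whose oxygen is O7. Next stands C4, which bears a hydroxyl group and a hydrogen. C4 also bears C5, the inner carbon of an isopropenyl group, and C5 has a methyl group and a double bond to a methylene end.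

In the product C5 has moved from C4 to C2, and it brings its methyl group and its double bond along. O7 now bridges C2 and C4, which stay bonded to each other, and these three atoms make up a new three-membered ring, an epoxide. C2 now has four neighbours: the nitrogen, O7, C4 and C5. C4 keeps its hydroxyl group and its hydrogen. The double bond at the nitrogen and the double bond of the isopropenyl group stand in both drawings. The carbonyl group has gone and the ring has arrived. The atoms C2, C5, C4 and O7 form a ring of four atoms at the transition state.

Lay the two drawings next to each other and you can tick off what they share and what they do not. Each ends with a three-membered ring. Each makes a new bond between two carbons and a new bond to an oxygen. The first reaction takes an oxygen out of a ring, while the second puts an oxygen into one. The bond between two atoms that breaks joins carbon to oxygen in one ring-opening case and carbon to carbon in the other, where a group shifts from one chain atom to its neighbour. The first reactant is built from carbon, hydrogen and one oxygen alone; the second carries a nitrogen, two oxygens and three double bonds.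

With the two drawings side by side, in the first reaction a hydrogen is among the atoms whose bonds form or break, in the second reaction none is; both start from one molecule and end as one; the two are paired because their electronic barriers lie within 5.0 kcal/mol, their heavy atoms within three, they share no molecule and are not of one class. Look at where the hydrogens sit: every hydrogen of the first reactant is on carbon, and the second reactant has them on carbon and on its hydroxyl oxygen.

Each barrier is counted from the minimum at the reactant end of the path; all stand at ωB97M-V/def2-TZVP on geometries from B3LYP-D3(BJ)/def2-SVP in the gas phase. Temperature 298.15 K; zero-point and thermal terms from a frequency calculation at B3LYP-D3(BJ)/def2-SVP. From electronic energy to free energy, the first reaction's barrier in kcal/mol reads 70.5 (electronic energy), 67.0 (zero-point energy added), 66.6 (enthalpy), 67.7 (free energy, harmonic, 1 atm), 67.4 (free energy, low modes after Grimme, 1 M). The second reaction's barrier in kcal/mol: electronic energy 67.9; with zero-point energy 66.1; enthalpy 65.5; free energy (harmonic, 1 atm) 67.8; free energy (low modes after Grimme, 1 M) 67.0. A move of the standard state from 1 atm to 1 M changes neither free-energy barrier: one species goes in and one saddle point comes out in each reaction. What is left of the last step once the standard state is set aside, -0.3 in the first reaction and -0.8 kcal/mol in the second, is the low modes' treatment after Grimme. In electronic energy the first reaction's barrier is the higher by 2.6 kcal/mol; in free energy (low modes after Grimme, 1 M) the two lie within 1.0 kcal/mol of each other: the gap has closed to within that mark. Zero-point energy changes the first reaction's barrier less the second's by -1.7, the step to enthalpy by +0.2, the step to free energy by -1.2 and the last step by +0.5 kcal/mol: -2.2 kcal/mol in all, from +2.6 kcal/mol in electronic energy to +0.4 kcal/mol in free energy (low modes after Grimme, 1 M); a plus raises the first reaction's barrier against the second's. Of the four steps zero-point energy moves the gap most; in 74 of every 100 pairs of this kind (a hydrogen at the changing bonds in one reaction alone; both from one molecule to one) chosen as this one is, computed alike, in which one step leads at all, the same step leads. Adding zero-point energy moves the first reaction's barrier by -3.5 and the second reaction's by -1.8 kcal/mol: the first reaction's step is the lower.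

Go back to the epoxide drawing: C12-H12 sits on a methyl carbon of the isopropyl group at C9, outside the ring. Before anything changes the first reaction has twelve bonds to hydrogen as drawn, the second nine. The first reaction has twelve modes above 2,500 cm-1 in the reactant and eleven at the saddle point; the second has nine and nine; in both the first count equals the number of bonds to hydrogen atoms; C12-H12, the one bond to hydrogen that breaks in the first reaction, stands beside one such mode that is missing at its saddle point; the second reaction has no bond to hydrogen that breaks and keeps every such mode. Of the two zero-point steps the modes above 2,500 cm-1 give -4.5 in the first reaction and -0.1 kcal/mol in the second, the lower in the first reaction; all other modes together give +1.0 in the first and -1.7 kcal/mol in the second. In this pair, as in 79 of 100 of its kind, the lower zero-point step is that of the reaction with a hydrogen among the atoms whose bonds form or break; here every pair of the kind is counted, whichever step leads, and only the two zero-point steps are compared. In the first reaction one stretch of a bond to hydrogen, a mode above 2,500 cm-1, is there in the reactant and not at the saddle point: that of the bond that breaks; its zero-point energy comes off the barrier; the modes above 2,500 cm-1 put 4.4 kcal/mol between the two zero-point steps, and all other modes together close 2.7 kcal/mol of that gap again.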